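`FC(F)(F)O[C:7](=[CH2:9])/[CH:3]=[CH:2]\[CH3:6]`

The trifluoromethoxy group sits on C7, which also carries the methylene end C9, and a methyl carbon, C6, stands at the far end of the same carbon chain: `FC(F)(F)O[C:7](=[CH2:9])/[CH:3]=[CH:2]\[CH3:6]>>FC(F)(F)O/[C:7]([CH3:9])=[CH:3]/[CH:2]=[CH2:6]`. The step drawn here, read from left to right, is a [1,5]-sigmatropic hydrogen shift. The reactant is a chain of five carbons, C9, C7, C3, C2 and C6, with two carbon-carbon double bonds, C7-C9 and C2-C3, joined through the single bond C3-C7. The oxygen of the substituent is bonded to C7, and the trifluoromethyl group stands on that oxygen, so the three fluorine atoms sit on a carbon with no bond to the chain. C7 bears no hydrogen. C9 bears two hydrogens, C3 and C2 one each, and C6 three, among them the former H6. The double bond C2-C3 is drawn cis: C7 and C6 stand on the same side of it. C6 and C9 are the end atoms of the chain, and four bonds separate them. The substituent therefore sits on an inner carbon, next to C9, the atom that takes up H6, while C6, which gives up H6, carries hydrogens alone. Six bonds change in the step, and none of them belongs to the trifluoromethoxy group. H6-C9 forms and H6-C6 breaks. Of the remaining four, C6-C2 rises to a double bond, C3-C7 rises to a double bond, C2-C3 drops to a single bond and C7-C9 drops to a single bond. No carbon-carbon bond is made or lost outright, and the sequence of the five carbons is the same on both sides. In the product, C7 bears the trifluoromethoxy group and the new methyl group C9, C6 is a new methylene end, and the oxygen and C2 stand trans across C3-C7. Both barriers count from the reactant at its lowest located minimum, at B3LYP-D3(BJ)/def2-SVP, with geometries and harmonic frequencies of that level, as an ideal gas at 298.15 K and 1 atm; in this class one molecule passes through the saddle point. From electronic to Gibbs free energy a barrier adds three changes: zero-point energy, thermal enthalpy, and entropy times minus the temperature. The barrier goes from 34.5 kcal/mol in electronic energy to 33.5 kcal/mol in free energy: by -1.0 kcal/mol. Over 610 counted reactions of the class: a median of -1.9 kcal/mol, -2.9 kcal/mol to -1.1 kcal/mol for four in five; here it lies over that range. Among these reactions a correction of -1.9 kcal/mol brought the electronic barrier to the one in free energy, within a margin of 1.0 kcal/mol, in at least four cases in five. Here: 34.5 kcal/mol less 1.9 kcal/mol leaves 32.6 kcal/mol, against 33.5 kcal/mol computed: 0.9 kcal/mol apart, inside the margin; the margin is the longer of that range's two sides from the median, so a reaction beyond the end nearer the median can still lie inside it.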